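Here is the drawing, and I want you to read it with me for what sits on and next to the reacting atoms: `COC(=O)c1ccc([C:9]2=[CH:7][C@@H:4]3O[C@H:8]2[CH:2]=[CH:3]3)cc1>>COC(=O)c1ccc([C:9]#[CH:7])cc1.o1[cH:4][cH:3][cH:2][cH:8]1`. What does C9 carry? A benzene ring, and on that ring, para to C9, stands a methyl ester group. And C7, the partner of C9 in the double bond? One hydrogen and no other group. C4 and C8 are the two bridgehead carbons. Each bears one hydrogen, and one oxygen atom links them as a bridge. Now look at their neighbours: C4 is bonded to C7 and C3, while C8 is bonded to C9 and C2. C2 and C3 share the second double bond of the reactant, and each of them bears one hydrogen. So the aryl group stands directly next to bridgehead C8, and the hydrogen-bearing C7 stands next to bridgehead C4. The methyl ester group lies out on the benzene ring, away from all the reacting atoms.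

As drawn, from left to right, this step is a retro-Diels-Alder loss of an alkyne from a 7-oxanorbornadiene to a furan.

Which bonds must change, then? You can work this out by comparing the two sides atom by atom. Two bonds break in this step, C4-C7 and C8-C9, and no bond forms between atoms that were unconnected in the reactant. What leaves is the unit of C9 and C7 with its aryl group. C9-C7 rises to a triple bond, and that gives the alkyne `[CH:7]#[C:9]c1ccc(C(=O)OC)cc1`, with the ester group still para on the benzene ring and the hydrogen still on C7. What stays behind? The oxygen, C4, C3, C2 and C8 remain joined in a ring, and that ring is the furan `[cH:2]1[cH:3][cH:4]o[cH:8]1`. In it, C4-C3 rises to a double bond, C2-C8 rises to a double bond, and C3-C2 drops to a single bond. The bridging oxygen of the reactant is the ring oxygen of the furan, and each of the four ring carbons keeps its hydrogen. Are the two breaking bonds alike as drawn? They are different: C8-C9 ends at the carbon with the aryl group, and C4-C7 ends at the carbon with the hydrogen.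

A bond's progress is the share made of its change in Wiberg bond order from end to end of the path; the energies, electronic, in the gas phase, at B3LYP-D3(BJ)/def2-SVP, count from the minimum at the reactant end of the path. 34.6 kcal/mol up to the saddle point, +5.2 kcal/mol from end to end of the path. The saddle point has C4-C7 at 1.90 Å (bond order 0.54) and C8-C9 at 2.44 Å (bond order 0.26). The 90 steps of its class, computed alike, have a median of 60% for how far the two breaking bonds have come at the saddle point, and eight of ten lie between 59% and 62%; here it is 59% on the mean: this step lies at the lower edge of that span, within a point of its end. Of these steps the half with a reaction energy of +11.2 kcal/mol or under has its saddle points at a median of 60%, the other half at 61%: within a point of each other: in this class the two halves do not part; this step is of the less uphill half. Three classes computed alike, in the order of their median reaction energies, each with that median and with the median of how far the bonds have come at its saddle points: a 1,3-dipolar cycloaddition of a sulfine (a thiocarbonyl oxide) to an alkyne, 405 steps: -57.5 kcal/mol, 30%; a transfer of two hydrogens from formic acid to a carbonyl group, drawn as one step, 66 steps: -17.7 kcal/mol, 42%; this step's class, 90 steps: +11.2 kcal/mol, 60%. Eight of ten or more of the steps of this step's class keep within 2 points of its median; allow for as much on a next step of the class. This step's barrier is better taken from ωB97M-V/def2-TZVP, which on the same geometries gives 41.9 kcal/mol. At ωB97M-V/def2-TZVP the median reaction energy for the 1,3-dipolar cycloaddition of a sulfine to an alkyne would be about -50 kcal/mol in place of -57.5 kcal/mol.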